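The forecaster's first thought, seeing `[H]/[N:3]=[C:4](\O)[CH2:6]/[C:7](C)=N\C` go to `C/N=[C:7](/C)[NH:3][C:4](O)=[CH2:6]`, was that this would be a shift of C7 from C6 across to N3. The forecaster pictured the other groups as spectators, with only the double bond at C4 expected to move over while C7 travels.

What the drawings say, for my own orientation. In the reactant C7 is bonded to the methylene carbon C6, and C6 is bonded to C4, which carries the hydroxyl group and the imine nitrogen N3. In the product C7 sits on N3. N3-C7 forms and C7-C6 breaks. The reacting atoms N3, C4, C6 and C7 close a ring of four atoms at the transition state. C7 keeps its methyl group and its own imine nitrogen with the N-methyl group throughout.

Now the forecaster's route to the barrier. It reasoned that a thermal shift of this type through a four-centre geometry should be costly, since the migrating carbon would have to bridge N3 and C6 at once in a small ring with poor overlap. The forecaster thought the imine nitrogen on C7 could not help much because it lies outside the ring. On the other side, the lone pair on N3 was expected to give some assistance by attacking C7 while C6 lets go. The hydroxyl group was expected to donate into C4 and stabilise the developing alkene. The forecaster concluded that the cost should stay under the extreme end for shifts of this kind.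

On geometry, the forecaster argued that both partial bonds should be stretched, since the ring would force C7 to sit roughly midway between its two partners with weak bonding on both sides. It reasoned that the forming bond to nitrogen should come out the shorter of the two, because nitrogen is the smaller atom and its lone pair would engage early. With both bonds pictured as about midway and the overall reaction expected to be close to thermoneutral, the forecaster guessed a central transition state.

Now the calculation, geometry before energy. The breaking bond starts from a C7-C6 distance of 1.52 Å at the reactant end of the path. The optimised saddle point has a C7-C6 distance of 2.05 Å at the transition state. The forecast of 2.05 Å for C7-C6 came out exactly right, which counts as a hit. The forming bond shows an N3-C7 distance of 1.78 Å, on its way to an N3-C7 distance of 1.40 Å at the product end of the path. For that contact, the blind forecast of 1.95 Å for N3-C7 at the transition state came out 0.17 Å too long.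

Next question: how far have the bonds come at the saddle point? A note on definitions: bond orders are Wiberg bond orders in the IAO basis and charges are IAO charges, at B3LYP-D3(BJ)/def2-SVP. The ring has a bond order of 0.54 for N3-C7 at the transition state and a bond order of 0.46 for C7-C6. The two bonds inside the N3-C4-C6 unit carry a bond order of 1.17 for C4-C6 and a bond order of 1.55 for N3-C4. Expressed as progress, N3-C7 stands at 49% of its change in bond order, and C7-C6 stands at 53% of its change in bond order. As a mean, the two forming and breaking bonds have made 51% of their change in bond order on average, and the computed path comes with a synchronicity of 0.95 at the transition state. Also worth noting down: the path has a single stage. Regarding where the saddle point lies, the blind forecast that the transition state would be central holds: the transition state is central.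

Charges, reactant next to saddle point for each atom. C7 has a charge of 0.19 e on C7 at the reactant end of the path and a charge of 0.28 e on C7 at the transition state. C6 has a charge of -0.31 e on C6 at the reactant end of the path and a charge of -0.50 e on C6 at the transition state. N3 has a charge of -0.49 e on N3 at the reactant end of the path and a charge of -0.38 e on N3 at the transition state.

Finally the energies. Convention for these notes: what follows is electronic energy at ωB97M-V/def2-TZVP on geometries from B3LYP-D3(BJ)/def2-SVP in the gas phase wherever nothing else is named, with each barrier counted from the minimum at the reactant end of the path. Between the two ends, the calculation finds a reaction energy of 5.1 kcal/mol in electronic energy between the minima at the two ends of the path at ωB97M-V/def2-TZVP//B3LYP-D3(BJ)/def2-SVP in the gas phase. At this level, the reaction comes out more uphill than the forecaster's guess of close to thermoneutral. The climb to the four-membered ring comes out as a 61.4 kcal/mol barrier in electronic energy above the minimum at the reactant end of the path at ωB97M-V/def2-TZVP//B3LYP-D3(BJ)/def2-SVP in the gas phase. The blind forecast of 46.0 kcal/mol for the barrier in electronic energy above the minimum at the reactant end of the path at ωB97M-V/def2-TZVP//B3LYP-D3(BJ)/def2-SVP in the gas phase came out 15.4 kcal/mol too low.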